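`C[CH2:6][OH:8].C[C@H](c1ccncc1)[CH:3]=[O:5]`

Notes to self, on one saddle point. C3 is a carbonyl carbon: it is double-bonded to O5, carries one hydrogen, and stands next to a stereocentre with a methyl group and a pyridine ring on it. On the other molecule, C6 carries a methyl group, H6 and O8, and O8 carries H8. The step as drawn: `C[CH2:6][OH:8].C[C@H](c1ccncc1)[CH:3]=[O:5]>>C[CH:6]=[O:8].C[C@H](c1ccncc1)[CH2:3][OH:5]`

As drawn, from left to right, this step is an uncatalysed transfer of two hydrogens from an alcohol to a carbonyl group.

Reading across the arrow, H6 passes from C6 to C3 and H8 passes from O8 to O5. So H6-C3 forms and H8-O5 forms, while H6-C6 breaks and O8-H8 breaks. C6-O8 rises to a double bond, and C3-O5 drops to a single bond.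

The saddle point and the minima on both sides were optimised at B3LYP-D3(BJ)/def2-SVP. Every other level here is a single point on those geometries. How high is the barrier at each level? And how far apart do the numbers lie?

The level is B3LYP-D3(BJ)/def2-SVP in the gas phase, the energies are given in electronic energy and a barrier is counted from the separated molecules, unless something else is named.

For the optimised structures, the calculation finds a barrier of 18.9 kcal/mol in electronic energy above the separated molecules at B3LYP-D3(BJ)/def2-SVP in the gas phase. The first single point delivers a barrier of 26.9 kcal/mol in electronic energy above the separated molecules at B3LYP/6-31G(d)//B3LYP-D3(BJ)/def2-SVP in the gas phase. Swapping the basis set brings a barrier of 23.0 kcal/mol in electronic energy above the separated molecules at B3LYP-D3(BJ)/def2-TZVP//B3LYP-D3(BJ)/def2-SVP in the gas phase. A second functional comes with a barrier of 16.4 kcal/mol in electronic energy above the separated molecules at PBE0-D3(BJ)/def2-SVP//B3LYP-D3(BJ)/def2-SVP in the gas phase. Its partner on the other basis set comes with a barrier of 19.6 kcal/mol in electronic energy above the separated molecules at PBE0-D3(BJ)/def2-TZVP//B3LYP-D3(BJ)/def2-SVP in the gas phase. The remaining level yields a barrier of 22.3 kcal/mol in electronic energy above the separated molecules at ωB97X-D/def2-SVP//B3LYP-D3(BJ)/def2-SVP in the gas phase.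

Now the two ends of the step, alcohol and aldehyde on one side, aldehyde and alcohol on the other. The optimised minima have a reaction energy that comes to -1.9 kcal/mol in electronic energy between the separate, relaxed molecules of the two sides at B3LYP-D3(BJ)/def2-SVP in the gas phase. The first two single points bring a reaction energy that comes to -0.9 kcal/mol in electronic energy between the separate, relaxed molecules of the two sides at B3LYP/6-31G(d)//B3LYP-D3(BJ)/def2-SVP in the gas phase and a reaction energy that comes to -1.5 kcal/mol in electronic energy between the separate, relaxed molecules of the two sides at B3LYP-D3(BJ)/def2-TZVP//B3LYP-D3(BJ)/def2-SVP in the gas phase. The next two bring a reaction energy that comes to -2.1 kcal/mol in electronic energy between the separate, relaxed molecules of the two sides at PBE0-D3(BJ)/def2-SVP//B3LYP-D3(BJ)/def2-SVP in the gas phase and a reaction energy that comes to -1.8 kcal/mol in electronic energy between the separate, relaxed molecules of the two sides at PBE0-D3(BJ)/def2-TZVP//B3LYP-D3(BJ)/def2-SVP in the gas phase. The remaining level has a reaction energy that comes to -2.1 kcal/mol in electronic energy between the separate, relaxed molecules of the two sides at ωB97X-D/def2-SVP//B3LYP-D3(BJ)/def2-SVP in the gas phase.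

Back to the barrier, level by level, in the same order. To begin with, set against B3LYP-D3(BJ)/def2-SVP, B3LYP/6-31G(d)//B3LYP-D3(BJ)/def2-SVP raises the barrier, counted from the separated molecules, by 8.0 kcal/mol; both barriers are in electronic energy in the gas phase. With the swapped basis set, set against B3LYP-D3(BJ)/def2-SVP, B3LYP-D3(BJ)/def2-TZVP//B3LYP-D3(BJ)/def2-SVP raises the barrier, counted from the separated molecules, by 4.1 kcal/mol; both barriers are in electronic energy in the gas phase. Turning to the second functional, set against B3LYP-D3(BJ)/def2-SVP, PBE0-D3(BJ)/def2-SVP//B3LYP-D3(BJ)/def2-SVP lowers the barrier, counted from the separated molecules, by 2.5 kcal/mol; both barriers are in electronic energy in the gas phase. On its other basis set, set against B3LYP-D3(BJ)/def2-SVP, PBE0-D3(BJ)/def2-TZVP//B3LYP-D3(BJ)/def2-SVP moves the barrier, counted from the separated molecules, by 0.7 kcal/mol: the two values count as about the same; both barriers are in electronic energy in the gas phase. For the remaining level, set against B3LYP-D3(BJ)/def2-SVP, ωB97X-D/def2-SVP//B3LYP-D3(BJ)/def2-SVP raises the barrier, counted from the separated molecules, by 3.4 kcal/mol; both barriers are in electronic energy in the gas phase.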